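`CCS[B:8](SCC)[CH2:1][C:4](C)=[O:5]`

Boron B8 in the reactant carries two ethylthio groups and the methylene carbon C1, and C1 in turn is bonded to the carbonyl carbon C4, which bears a methyl group and the oxygen O5. The step as drawn is `CCS[B:8](SCC)[CH2:1][C:4](C)=[O:5]>>CCS[B:8](SCC)[O:5][C:4](C)=[CH2:1]`. The boron thus stands on carbon at the left and on oxygen at the right. B8-O5 forms and B8-C1 breaks, while C4-O5 drops to a single bond and C1-C4 rises to a double bond. As drawn, from left to right, this step is a 1,3-shift of boron from carbon to oxygen in an alpha-boryl ketone.

The forecaster reasoned that O5 would give a lone pair to the empty orbital on B8 while the electrons of B8-C1 would flow toward C1 and C4. The forecaster expected the two sulfur groups to blunt that orbital and to raise the barrier somewhat. The forecaster judged that boron should remain a good electrophile with O5 already close, and it guessed a barrier from that balance. The forecaster reasoned that the new bond to oxygen should be much stronger than the lost bond to carbon, so the step should be exothermic. The forecaster expected an early transition state because the step should be exothermic and should begin with O5 coming onto B8. It reasoned that boron could accept a fourth contact before releasing carbon, so B8-O5 should change before B8-C1. The forecaster pictured one continuous motion through a single saddle, so it expected a path in one stage.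

For the path that follows, unless something else is named, an energy here is an electronic energy at B3LYP-D3(BJ)/def2-SVP in the gas phase, and a barrier is counted from the minimum at the reactant end of the path. In the same way, by bond order is meant the Wiberg bond order in the IAO basis, by charge the IAO charge. The bonds to look at on the climb are B8-O5 and B8-C1. 50% into the stretch of the path in which the bonds change, the electronic energy at B3LYP-D3(BJ)/def2-SVP in the gas phase stands at 17.6 kcal/mol above the minimum at the reactant end of the path; B8-O5 is 1.55 Å long (bond order 0.72), B8-C1 is 1.83 Å long (0.61). Where does the transition state lie? The transition state lies at 52% of the stretch of the path in which the bonds change. The blind forecast that the transition state would be early does not hold: judged by how far the bond changes have come at the transition state, 54% on average (under 40% early, over 60% late), the transition state is central; the per cent of the stretch says where it lies on the way, which is another measure.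

Do B8-O5 and B8-C1 change together or one after the other? B8-O5 reaches half of its change at 40% of the stretch of the path in which the bonds change, and B8-C1 reaches half of its change at 54% of that stretch. The blind forecast that B8-O5 would change before B8-C1 along the path has the numbers leaning its way: they put B8-O5 ahead, though not by enough on every measure for a firm call.

How high is the saddle point? The calculation yields a barrier in electronic energy above the minimum at the reactant end of the path at ωB97M-V/def2-TZVP//B3LYP-D3(BJ)/def2-SVP in the gas phase that comes to 15.6 kcal/mol. The path's own profile has a barrier in electronic energy above the minimum at the reactant end of the path at B3LYP-D3(BJ)/def2-SVP in the gas phase that comes to 17.7 kcal/mol. On the height of the climb, the blind forecast of 18.0 kcal/mol for the barrier in electronic energy above the minimum at the reactant end of the path at B3LYP-D3(BJ)/def2-SVP in the gas phase lies 0.3 kcal/mol over the calculated value and counts as a hit. As for the shape of the path, the blind forecast that the path would run in one stage does not hold: the path runs in two stages through a single transition state, with no minimum between them.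

Boron is again the place to look, at B8-O5 and B8-C1. 98% into the stretch of the path in which the bonds change, the electronic energy at B3LYP-D3(BJ)/def2-SVP in the gas phase stands at 1.7 kcal/mol below the minimum at the reactant end of the path; B8-O5 is 1.38 Å long (bond order 1.05), B8-C1 is 2.75 Å long (0.03). At 98% of that stretch the path is not yet at its end: the energy there lies 9.2 kcal/mol above the minimum at the product end of the path. The whole path has a reaction energy in electronic energy between the minima at the two ends of the path at B3LYP-D3(BJ)/def2-SVP in the gas phase that comes to -10.9 kcal/mol.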